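In `COc1ccc([C:6]#[N+:7][CH2-:5])cc1.N#CC[CH:4]=[CH2:9]>>COc1ccc([C:6]2=[N:7][CH2:5][CH2:9][C@@H:4]2CC#N)cc1`, C6 carries a benzene ring with a methoxy group para to it, C5 is a methylene end, C4 carries a cyanomethyl group and one hydrogen, and C9 is a terminal methylene. As drawn, from left to right, this step is a 1,3-dipolar cycloaddition of a nitrile ylide to an alkene.

The left side holds two separate molecules. In the nitrile ylide `[CH2-:5][N+:7]#[C:6]c1ccc(OC)cc1`, the reacting atoms form a chain of C6, N7 and C5: a triple bond links C6 to N7, and a single bond links N7 to C5. N7 bears a formal positive charge and C5 a formal negative charge. The alkene `[CH2:9]=[CH:4]CC#N` is a neutral nitrile whose double bond lies between C4 and C9. The right side is one neutral molecule, `COc1ccc([C:6]2=[N:7][CH2:5][CH2:9][C@@H:4]2CC#N)cc1`, built on a five-membered ring in which C6 is bonded to N7, N7 to C5, C5 to C9, C9 to C4 and C4 back to C6. Two bonds form: C6-C4 joins the ring-bearing carbon of the ylide to the substituted carbon of the alkene, and C5-C9 joins the methylene end of the ylide to the terminal carbon of the alkene. C4-C9 drops to a single bond. Between C6 and N7 the product has a double bond in place of the triple bond of the ylide, and the ring is a cyclic imine. No pair of atoms bonded on the left is parted on the right. C4 is a stereocentre in the product, drawn as one configuration, with C6, C9, the cyanomethyl group and a hydrogen as its four substituents.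

All energies are electronic energies in the gas phase; a reaction energy is the difference between the separate, relaxed molecules of the two sides; both levels are run on one set of geometries, from B3LYP-D3(BJ)/def2-SVP. For this step the calculation gives a reaction energy of -64.3 kcal/mol at B3LYP/def2-SVP and of -72.2 kcal/mol at B3LYP-D3(BJ)/def2-SVP, a shift of -7.9 kcal/mol. In this class, with 262 steps counted, the same change of level shifts the reaction energy by -7.4 kcal/mol in the median, by -9.0 kcal/mol to -6.1 kcal/mol in eight of ten; among those counted, this step lies inside that span. On a further step of the class, take 7.4 kcal/mol off the value at B3LYP/def2-SVP, and the result estimates that step's reaction energy at B3LYP-D3(BJ)/def2-SVP, give or take 1.6 kcal/mol, that span's farthest reach from its median; it is the shift's spread that the margin measures: how near either level comes to the true value is another matter. Worked on this step, -64.3 kcal/mol less 7.4 kcal/mol makes -71.7 kcal/mol; at B3LYP-D3(BJ)/def2-SVP the calculation gives -72.2 kcal/mol, a gap of 0.5 kcal/mol, inside the margin.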